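Which groups sit on the reacting atoms? The azide `N#CC[N:3]=[N+:2]=[N-:7]` carries a cyanomethyl group on N3, with the cyano group one methylene away from that nitrogen. N7 is the terminal nitrogen at the other end of the azide. The alkyne `[CH:9]#[C:4]Cc1ccc(F)cc1` carries a fluorobenzyl group on C4, and C9 is its terminal carbon, bearing a hydrogen. The two partners meet in the step `N#CC[N:3]=[N+:2]=[N-:7].Fc1ccc(C[C:4]#[CH:9])cc1>>N#CC[n:3]1[n:2][n:7][cH:9][c:4]1Cc1ccc(F)cc1`. The new bonds N3-C4 and N7-C9 close a ring of five atoms, and in the product the cyanomethyl group and the fluorobenzyl group stand on neighbouring ring atoms.

The step drawn here, read from left to right, is a 1,3-dipolar cycloaddition of an azide to an alkyne.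

How high should the barrier be, judged from these structures alone? The forecaster reasoned that neither partner was strongly activated. It thought the gap between the frontier orbitals would stay wide. The forecaster expected the main cost to be the bending of the linear azide and the linear alkyne toward the ring. It reasoned that the groups on N3 and C4 would pass close to each other and that this would push the barrier upward.

And what should the ring give back? The forecaster reasoned that two new sigma bonds would replace one alkyne pi bond and the weak nitrogen-nitrogen pi system of the azide. It expected a strongly exothermic step.

What, then, does the saddle point cost? To put this in numbers, unless the sentence names something else, read every energy as electronic energy at ωB97M-V/def2-TZVP on geometries from B3LYP-D3(BJ)/def2-SVP in the gas phase and every barrier as measured from the separated molecules. The calculation arrives at a 16.1 kcal/mol barrier in electronic energy above the separated molecules at ωB97M-V/def2-TZVP//B3LYP-D3(BJ)/def2-SVP in the gas phase for this saddle point. The blind forecast of 26.0 kcal/mol for the barrier in electronic energy above the separated molecules at ωB97M-V/def2-TZVP//B3LYP-D3(BJ)/def2-SVP in the gas phase came out 9.9 kcal/mol too high.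

From where is that barrier counted? The separated molecules are one zero, and the complex that the two partners form is another. The same saddle point shows a 23.9 kcal/mol barrier in electronic energy above the complex of the two partners at ωB97M-V/def2-TZVP//B3LYP-D3(BJ)/def2-SVP in the gas phase.

Does the number depend on the level, with the structures left untouched? With the saddle point and the minima on both sides kept as optimised at B3LYP-D3(BJ)/def2-SVP, the barrier in electronic energy above the separated molecules in the gas phase comes to 9.2 kcal/mol at B3LYP-D3(BJ)/def2-SVP, 7.7 kcal/mol at B3LYP-D3(BJ)/6-31G(d), 13.4 kcal/mol at ωB97X-D/def2-SVP and 16.1 kcal/mol at ωB97M-V/def2-TZVP. Take the level of the geometries as the yardstick for the next two comparisons. With B3LYP-D3(BJ)/def2-SVP as the reference, B3LYP-D3(BJ)/6-31G(d)//B3LYP-D3(BJ)/def2-SVP gives a barrier, counted from the separated molecules, that is 1.5 kcal/mol lower, in electronic energy in the gas phase. For the other functional, with B3LYP-D3(BJ)/def2-SVP as the reference, ωB97X-D/def2-SVP//B3LYP-D3(BJ)/def2-SVP gives a barrier, counted from the separated molecules, that is 4.2 kcal/mol higher, in electronic energy in the gas phase.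

What does the medium do? Here the calculation takes one solvent at a time. The barrier, counted from the separated molecules, rises by 3.3 kcal/mol on the way from the gas phase into a conductor-like polarizable continuum model of acetonitrile, at B3LYP-D3(BJ)/def2-SVP, in electronic energy; the barrier, counted from the separated molecules, rises by 2.4 kcal/mol on the way from the gas phase into the SMD (solvation model based on density) continuum model of acetonitrile, at B3LYP-D3(BJ)/def2-SVP, in electronic energy. The second solvent comes next. The barrier, counted from the separated molecules, rises by 1.8 kcal/mol on the way from the gas phase into a conductor-like polarizable continuum model of toluene, at B3LYP-D3(BJ)/def2-SVP, in electronic energy; the barrier, counted from the separated molecules, moves by 0.8 kcal/mol on the way from the gas phase into the SMD (solvation model based on density) continuum model of toluene, at B3LYP-D3(BJ)/def2-SVP, in electronic energy: the two values count as about the same.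

Where does the step lead? The path has a reaction energy of -69.5 kcal/mol in electronic energy between the minima at the two ends of the path at ωB97M-V/def2-TZVP//B3LYP-D3(BJ)/def2-SVP in the gas phase. The same minima show a reaction energy of -68.7 kcal/mol in electronic energy between the minima at the two ends of the path at B3LYP-D3(BJ)/def2-SVP in the gas phase. The two sides show a reaction energy of -77.2 kcal/mol in electronic energy between the separate, relaxed molecules of the two sides at ωB97M-V/def2-TZVP//B3LYP-D3(BJ)/def2-SVP in the gas phase. As for the reaction energy, the blind forecast of -58.0 kcal/mol for the reaction energy in electronic energy between the separate, relaxed molecules of the two sides at ωB97M-V/def2-TZVP//B3LYP-D3(BJ)/def2-SVP in the gas phase came out 19.2 kcal/mol too high.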